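Two bonds have to be made in `CC[C:3]#[N+:1][O-:7].C[C:6]#[CH:2]>>CC[c:3]1[n:1][o:7][c:6](C)[cH:2]1`: C3-C2 and O7-C6. As drawn, from left to right, this step is a 1,3-dipolar cycloaddition of a nitrile oxide to an alkyne. The nitrile oxide on the left is propanenitrile oxide: an ethyl group on C3, a triple bond from C3 to N1, and O7 on N1, with a formal plus charge on N1 and a formal minus charge on O7. Its partner is propyne, with the triple bond C2-C6; C2 is the chain end and carries one hydrogen, and C6 carries the methyl group. The product is an isoxazole, a ring of five atoms in the order C3, N1, O7, C6, C2, and it carries no formal charges. No bond has to be broken outright. The new bonds join the ethyl-bearing C3 to the hydrogen-bearing C2 and O7 to the methyl-bearing C6, which places the methyl group next to the ring oxygen. Both levels are run on one set of geometries, from B3LYP-D3(BJ)/def2-SVP; all energies are electronic energies in the gas phase; reaction energies are differences between the separate, relaxed molecules of the two sides. The reaction energy of this step is -79.8 kcal/mol at M06-2X/def2-TZVP, -84.7 kcal/mol at ωB97M-V/def2-TZVP; that is a shift of -4.9 kcal/mol. In this class, with 231 steps counted, the shift has its median at -4.8 kcal/mol; -5.4 kcal/mol to -3.9 kcal/mol holds eight of ten; this step, one of those counted, lies inside that span. Given a further step of the class, the reaction energy at ωB97M-V/def2-TZVP is estimated as the one at M06-2X/def2-TZVP less 4.8 kcal/mol, give or take 0.9 kcal/mol (how far that span reaches from its median); such a margin covers the move from one level to the other and says nothing of the error left at the second. This step by the rule: -79.8 kcal/mol less 4.8 kcal/mol comes to -84.6 kcal/mol, where ωB97M-V/def2-TZVP gives -84.7 kcal/mol; the difference, 0.1 kcal/mol, is inside the margin.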